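The bonds to make are the two new ones in `Brc1ccc([C:8]([CH:3]=[C:4]=[O:7])=[O:9])cc1.FC(F)(F)[CH:6]=[O:5]>>FC(F)(F)[C@@H:6]1[O:9][C:8](c2ccc(Br)cc2)=[CH:3][C:4](=[O:7])[O:5]1`: O9-C6 and C4-O5. O9 is the ketone oxygen and C4 the ketene carbon of one molecule; C6 is the aldehyde carbon and O5 the aldehyde oxygen of the other. No bond on the drawing breaks outright, but the skeleton has to reorganise. C8-C3 rises to a double bond. O9-C8 drops to a single bond, C3-C4 drops to a single bond, and C6-O5 drops to a single bond. The trifluoromethyl group stands on C6 and the bromophenyl group on C8. The product ring has six atoms.

As drawn, from left to right, this step is a [4+2] cycloaddition of an alpha-oxoketene with a carbonyl compound to a 1,3-dioxin-4-one.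

Planning a reaction like this, I want one number for how hard the step is, yet a barrier comes in several versions. How high is the saddle point over the starting materials? What happens to that figure when vibrations go in, when heat goes in, when the low modes are handled another way, and when the standard state changes? Which figure belongs on my page?

To start, the level is ωB97M-V/def2-TZVP//B3LYP-D3(BJ)/def2-SVP in the gas phase and the energies are given in electronic energy, unless something else is named; a barrier is counted from the separated molecules. The bare saddle point comes out with a 2.7 kcal/mol barrier in electronic energy above the separated molecules at ωB97M-V/def2-TZVP//B3LYP-D3(BJ)/def2-SVP in the gas phase. With zero-point energy included, the step has a 4.3 kcal/mol barrier in electronic energy with zero-point energy above the separated molecules at ωB97M-V/def2-TZVP//B3LYP-D3(BJ)/def2-SVP in the gas phase.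

The enthalpy of activation is the heat that has to be put in at constant pressure to take the separated molecules up to the saddle point. Here the step carries a 3.7 kcal/mol barrier in enthalpy above the separated molecules at ωB97M-V/def2-TZVP//B3LYP-D3(BJ)/def2-SVP in the gas phase.

Free energy is the next entry on my page. The step shows a 17.6 kcal/mol barrier in free energy (harmonic, 1 atm) above the separated molecules at ωB97M-V/def2-TZVP//B3LYP-D3(BJ)/def2-SVP in the gas phase. Going from electronic energy to free energy (harmonic, 1 atm) at B3LYP-D3(BJ)/def2-SVP in the gas phase raises the barrier, counted from the separated molecules, by 14.9 kcal/mol. Now the low modes get their other treatment, and the step has an 18.6 kcal/mol barrier in free energy (low modes after Grimme, 1 atm) above the separated molecules at ωB97M-V/def2-TZVP//B3LYP-D3(BJ)/def2-SVP in the gas phase.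

The standard state is the last thing to switch. The harmonic treatment then shows a 15.7 kcal/mol barrier in free energy (harmonic, 1 M) above the separated molecules at ωB97M-V/def2-TZVP//B3LYP-D3(BJ)/def2-SVP in the gas phase. The low-mode treatment shows a 16.7 kcal/mol barrier in free energy (low modes after Grimme, 1 M) above the separated molecules at ωB97M-V/def2-TZVP//B3LYP-D3(BJ)/def2-SVP in the gas phase.

Where does the step lead? The step ends with a reaction energy of -26.2 kcal/mol in electronic energy between the minima at the two ends of the path at B3LYP-D3(BJ)/def2-SVP in the gas phase. The path closes with a reaction energy of -26.9 kcal/mol in electronic energy between the minima at the two ends of the path at ωB97M-V/def2-TZVP//B3LYP-D3(BJ)/def2-SVP in the gas phase.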